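The question is how high the barrier of this step lies and what its transition state looks like.

The forecaster could see the drawn structures and the bonds that change, and it could see no number of the calculation. The step as drawn is `CC[C:9](C)=[N+:1]=[N-:6].COC(=O)C[C:8]#[C:2]C>>CC[C@@:9]1(C)[N:1]=[N:6][C:2](C)=[C:8]1CC(=O)OC`. The step drawn here, read from left to right, is a 1,3-dipolar cycloaddition of a diazo compound to an alkyne. Partner A is `CC[C:9](C)=[N+:1]=[N-:6]`, which bears N1, N6 and C9, and partner B is `C[C:2]#[C:8]CC(=O)OC`, which bears C2 and C8.

Read off the drawing, C9 bears an ethyl group and a methyl group and is bonded to N1, and N1 is bonded to the terminal N6. C2 bears a methyl group. C8 bears a methylene group that carries the ester group. C9-C8 forms and N6-C2 forms, so a ring of five atoms closes through C9, N1, N6, C2 and C8. C9-N1 drops to a single bond. C8-C2 is drawn triple on the left and double on the right.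

The forecaster reasoned that neither partner was electronically activated. It argued that the alkyne would be only weakly polarized. It thought that the ester group would withdraw only inductively, since one saturated carbon would insulate it from the triple bond. The groups on the reacting carbons were thought to burden the approach at both ends. The forecaster also expected a cost from the translational and rotational entropy lost when two molecules come together. The forecaster inferred its free-energy barrier from these points.

The forecaster reasoned that the two alkyl groups would make C9 the nucleophilic end of the dipole. The forecaster judged that these groups would also keep C9-C8 somewhat stretched. It expected N6-C2 to remain the longer contact at the saddle point.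

The forecaster reasoned that both contacts would stay far from their final single-bond values. It expected the alkyne to remain nearly linear at that point. It also expected a strongly exergonic closure to the ring, so the transition state should sit early on the path.

Now to the calculation. The path has a single stage, and the saddle point carries a single imaginary frequency of 413i cm-1. C9-C8 makes up 58% of the stretching of the two forming bonds in the imaginary mode, and N6-C2 makes up 42% of the stretching of the two forming bonds in the imaginary mode.

The optimised structure has C9-C8 at 2.32 Å at the transition state; the forecast of 2.28 Å for C9-C8 turned out 0.04 Å too short, which counts as a hit. At the nitrogen end of the dipole, the same structure has N6-C2 at 2.31 Å. The forecast of 2.50 Å for N6-C2 turned out 0.19 Å too long. The ring at the other end of the path has C9-C8 at 1.51 Å at the product end of the path and N6-C2 at 1.44 Å.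

How far have the bonds come at the saddle point? The charges are IAO charges and the bond orders are of Wiberg's kind, in the IAO basis, at B3LYP-D3(BJ)/def2-SVP. The two new bonds stand at a bond order of 0.26 for C9-C8 at the transition state and a bond order of 0.24 for N6-C2. The bonds that the partners bring along stand at a bond order of 1.30 for C9-N1, a bond order of 2.50 for C8-C2 and a bond order of 2.26 for N1-N6. C9-C8 has covered 27% of the way to its product bond order, and N6-C2 has covered 22% of the way to its product bond order. The two forming bonds have made 24% of their change in bond order on average. The blind forecast that the transition state would be early holds: the saddle point is early.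

The energies come next. The setting, unless another is named: free energy (low modes after Grimme, 1 M), B3LYP-D3(BJ)/def2-TZVP//B3LYP-D3(BJ)/def2-SVP, the gas phase, with a barrier measured from the separated molecules. The separate partners have the HOMO of partner A at -5.3 eV at B3LYP-D3(BJ)/def2-SVP and the LUMO of partner A at -1.0 eV at B3LYP-D3(BJ)/def2-SVP for the diazo compound, then the HOMO of partner B at -6.9 eV at B3LYP-D3(BJ)/def2-SVP and the LUMO of partner B at 0.2 eV at B3LYP-D3(BJ)/def2-SVP for the alkyne. The gap from the HOMO of partner B to the LUMO of partner A at B3LYP-D3(BJ)/def2-SVP, 5.8 eV, is larger than the gap from the HOMO of partner A to the LUMO of partner B at B3LYP-D3(BJ)/def2-SVP, 5.5 eV. Charge also passes between the two at the saddle point: partner A has given up 0.11 e of charge at the transition state, and partner B has taken up 0.11 e of charge at the transition state.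

What does it cost to bring the partners into that shape? The 14.9 kcal/mol of electronic energy to distort partner A, the 12.7 kcal/mol of electronic energy to distort partner B and the electronic interaction energy of -18.4 kcal/mol between them add up to the barrier of 9.2 kcal/mol in electronic energy above the separated molecules at B3LYP-D3(BJ)/def2-SVP in the gas phase. For the whole step, the calculation arrives at a reaction energy of -34.6 kcal/mol in free energy (low modes after Grimme, 1 M) between the separate, relaxed molecules of the two sides at B3LYP-D3(BJ)/def2-TZVP//B3LYP-D3(BJ)/def2-SVP in the gas phase.

The last question is the free-energy barrier itself. With the saddle point and the minima on both sides kept as optimised at B3LYP-D3(BJ)/def2-SVP, the barrier in free energy (low modes after Grimme, 1 M) above the separated molecules in the gas phase comes to 23.4 kcal/mol at B3LYP-D3(BJ)/def2-SVP, 26.2 kcal/mol at M06-2X/6-31G(d), 27.4 kcal/mol at ωB97X-D/6-311+G(d,p), 29.6 kcal/mol at ωB97X-D/def2-TZVP and 26.5 kcal/mol at B3LYP-D3(BJ)/def2-TZVP. The blind forecast of 28.0 kcal/mol for the barrier in free energy (low modes after Grimme, 1 M) above the separated molecules at B3LYP-D3(BJ)/def2-TZVP//B3LYP-D3(BJ)/def2-SVP in the gas phase turned out 1.5 kcal/mol too high, which counts as a hit. With the geometries unchanged, a better level, ωB97M-V/def2-TZVP, gives this step a reaction energy of -43.6 kcal/mol in free energy.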